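Student: When this azide meets this alkene, which bonds change, and in what order?

Tutor: We can take that slowly, beginning at the reactant end of the path with the structures themselves: `C[N:6]=[N+:1]=[N-:4].CC(C)O[C:8]1=[CH:5]CCC1>>CC(C)O[C@:8]12CCC[C@H:5]1[N:4]=[N:1][N:6]2C`. Take the azide on the left, `C[N:6]=[N+:1]=[N-:4]`. Its three nitrogens form a chain: N6 carries the methyl group, N1 stands in the middle with the formal positive charge, and N4 at the other end of the chain carries the formal negative charge. Now take the alkene, `CC(C)O[C:8]1=[CH:5]CCC1`. Its double bond C8-C5 belongs to a five-membered carbon ring. C8 carries the oxygen of the isopropoxy group, and C5 carries a hydrogen.

Read the right side of the arrow next. There N6 is bonded to C8 and N4 is bonded to C5, so two bonds form. A new ring of five atoms, made of N6, N1, N4, C5 and C8, shares the C8-C5 bond with the old carbon ring. As drawn, C8-C5 drops to a single bond, and N6-N1 drops to a single bond as well. N1-N4 is drawn double on both sides.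

The step drawn here, read from left to right, is a 1,3-dipolar cycloaddition of an azide to an alkene.

The new bonds N6-C8 and N4-C5 are the ones to watch along the path. Keep one convention in mind for the numbers: what follows is electronic energy at B3LYP-D3(BJ)/def2-SVP in the gas phase, with each barrier counted from the complex of the two partners, wherever nothing else is named. One more goes with it: by bond order is meant the Wiberg bond order in the IAO basis, by charge the IAO charge.

Look at the atom pairs N6 and C8, N4 and C5: at 2% of the stretch of the path in which the bonds change, the electronic energy at B3LYP-D3(BJ)/def2-SVP in the gas phase is 12.4 kcal/mol above the complex of the two partners, with N6-C8 at 2.56 Å (bond order 0.05), N4-C5 at 2.53 Å (0.06).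

Where on that stretch does the transition state lie? 36% of the stretch of the path in which the bonds change lies before the transition state.

How high is that saddle point? The calculation finds a barrier of 19.8 kcal/mol at B3LYP-D3(BJ)/def2-SVP in the gas phase, in electronic energy, above the complex of the two partners. Beside it stands a barrier of 24.5 kcal/mol at ωB97M-V/def2-TZVP//B3LYP-D3(BJ)/def2-SVP in the gas phase, in electronic energy, above the complex of the two partners.

Does this transition state come early or late? Early or late is judged here by the bond orders: on average the two forming bonds have come 33% of their way at the transition state (early under 40%, late over 60%), which makes it early; the place on the way, in per cent of the stretch, is a second measure.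

Which of the two new bonds has come further at that saddle point? N4-C5 is further along than N6-C8 at the transition state.

Do the two new bonds change together or one after the other? Along the path N4-C5 changes before N6-C8. In terms of the stretch, N4-C5 has made half of its change by 42% of the stretch of the path in which the bonds change, and N6-C8 has made half of its change by 63% of that stretch. The path has a single stage.

Look again at N6-C8 and N4-C5: at 96% of the stretch of the path in which the bonds change, the electronic energy at B3LYP-D3(BJ)/def2-SVP in the gas phase is 10.6 kcal/mol below the complex of the two partners, with N6-C8 at 1.65 Å (bond order 0.82), N4-C5 at 1.49 Å (0.98).

The path goes on beyond the point at 96% of that stretch: the energy there is still 11.7 kcal/mol above the minimum at the product end of the path. The step as a whole has a reaction energy of -22.3 kcal/mol at B3LYP-D3(BJ)/def2-SVP in the gas phase, in electronic energy, between the minima at the two ends of the path.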